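Which groups sit on or next to the reacting atoms of `[BH3-:1][NH3+:5].C/[CH:6]=[N:4]/c1ccc(Cl)cc1>>[BH2:1][NH2:5].C[CH2:6][NH:4]c1ccc(Cl)cc1`? The amine borane `[BH3-:1][NH3+:5]` carries hydrogens on both of its heavy atoms: H1 is one of three on B1 and H5 is one of three on N5, with a formal minus charge on B1 and a formal plus charge on N5. The imine `C/[CH:6]=[N:4]/c1ccc(Cl)cc1` has a methyl group and a hydrogen on C6, and a chlorophenyl ring on N4, with the chlorine para to N4.

As drawn, from left to right, this step is a transfer of two hydrogens from an amine borane to an imine.

What stands on the product side? The molecule `[BH2:1][NH2:5]` holds two hydrogens on B1 and two on N5, with no formal charge on either atom. The molecule `C[CH2:6][NH:4]c1ccc(Cl)cc1` is a secondary amine, and C6 is now the methylene carbon of an ethyl group on N4.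

Which bonds are new? H1-C6 forms at the carbon of the imine, and H5-N4 forms at its nitrogen. C6 then carries two hydrogens, the former H1 and the one it had, and N4 carries one, the former H5.

Which bonds are gone? B1-H1 breaks at boron, and H5-N5 breaks at nitrogen. H1 passes from boron to carbon, and H5 from one nitrogen to another.

What happens to the double bond of the imine? C6-N4 drops to a single bond.

Geometries, harmonic frequencies and energies are all computed at B3LYP-D3(BJ)/def2-SVP in the gas phase; both reaction energies are taken between the separate, relaxed molecules of the two sides, the reactant side's energy being taken off the product side's; in this class two molecules become two others; free energies are for ideal gases at 298.15 K, each species at 1 atm. This step has an electronic reaction energy of -30.5 kcal/mol; in free energy it stands at -28.5 kcal/mol: a correction of +2.0 kcal/mol. By itself the entropy term is +0.2 kcal/mol: no molecule is gained or lost, so little free motion is traded for vibration or back; beside the entropy term stands +1.8 kcal/mol of zero-point energy and thermal enthalpy. Leaving the class aside and counting all 2,071 computed steps in which two molecules become two others, none larger than 23 non-hydrogen atoms, the median correction is +1.9 kcal/mol, four in five from +0.1 kcal/mol to +3.7 kcal/mol; without a class to go by, the estimate is the electronic reaction energy plus 1.9 kcal/mol, give or take 1.8 kcal/mol. A step run backwards has the opposite correction, though, so that estimate holds only for steps like those counted. In this class by itself 127 steps are counted: a median correction of +1.8 kcal/mol, with four in five from +1.1 kcal/mol to +2.8 kcal/mol; this step lies inside that range. To estimate the reaction energy in free energy of a further step of this class, add 1.8 kcal/mol to its electronic reaction energy and allow 1.0 kcal/mol, as far as that range reaches from the median; a margin here is on the correction alone, not on the reaction energy's own accuracy. For this step the count of molecules alone leads to -28.6 kcal/mol, the calculation to -28.5 kcal/mol: a gap of 0.1 kcal/mol, inside the count's margin of 1.8 kcal/mol. By the class's rule the estimate is -30.5 kcal/mol plus 1.8 kcal/mol, or -28.7 kcal/mol: a gap of 0.2 kcal/mol to the computed -28.5 kcal/mol, inside that rule's margin of 1.0 kcal/mol; here the coarser rule comes nearer.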